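The bonds that have to be made and broken can be read from the drawn reaction, `N=[C:3]=[CH2:8].OC[CH2:1][NH2:5]>>[H]/N=[CH:3]/[CH3:8].[H]/[N:5]=[CH:1]/CO`. C3-H1 and C8-H5 form, and C1-H1 and N5-H5 break. H1 passes from C1 to C3, and H5 passes from N5 to C8. C1-N5 rises to a double bond, and C8-C3 drops to a single bond. Both hydrogens leave `[NH2:5][CH2:1]CO`, which ends as `[H]/[N:5]=[CH:1]/CO`, and both arrive on `[CH2:8]=[C:3]=N`, which ends as `[H]/N=[CH:3]/[CH3:8]`. The hydroxyl group takes no part in these changes. At the saddle point the reacting atoms C1, H1, C3, C8, H5 and N5 form a ring of six atoms. That saddle point and the minima on both sides were optimised at B3LYP-D3(BJ)/def2-SVP in the gas phase, and every other level here is a single point on those structures.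

How high is the barrier at the level that found these structures? What do two further levels give for the barrier and for the reaction energy? By how much does each new barrier differ from the first one? What follows is electronic energy at B3LYP-D3(BJ)/def2-SVP in the gas phase wherever nothing else is named, with each barrier counted from the separated molecules. For this step the calculation finds a 40.1 kcal/mol barrier in electronic energy above the separated molecules at B3LYP-D3(BJ)/def2-SVP in the gas phase. The reaction as a whole comes out with a -11.1 kcal/mol reaction energy in electronic energy between the separate, relaxed molecules of the two sides at B3LYP-D3(BJ)/def2-SVP in the gas phase.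

The first single-point level to take up is M06-2X/def2-TZVP. The saddle point now carries a 50.8 kcal/mol barrier in electronic energy above the separated molecules at M06-2X/def2-TZVP//B3LYP-D3(BJ)/def2-SVP in the gas phase, and the reaction has a -9.2 kcal/mol reaction energy in electronic energy between the separate, relaxed molecules of the two sides at M06-2X/def2-TZVP//B3LYP-D3(BJ)/def2-SVP in the gas phase. Going from B3LYP-D3(BJ)/def2-SVP to M06-2X/def2-TZVP//B3LYP-D3(BJ)/def2-SVP, in electronic energy in the gas phase, raises the barrier, counted from the separated molecules, by 10.7 kcal/mol. The second single-point level is ωB97M-V/def2-TZVP. Here the saddle point carries a 50.8 kcal/mol barrier in electronic energy above the separated molecules at ωB97M-V/def2-TZVP//B3LYP-D3(BJ)/def2-SVP in the gas phase, and the reaction has a -10.9 kcal/mol reaction energy in electronic energy between the separate, relaxed molecules of the two sides at ωB97M-V/def2-TZVP//B3LYP-D3(BJ)/def2-SVP in the gas phase. Going from B3LYP-D3(BJ)/def2-SVP to ωB97M-V/def2-TZVP//B3LYP-D3(BJ)/def2-SVP, in electronic energy in the gas phase, raises the barrier, counted from the separated molecules, by 10.7 kcal/mol.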